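Which groups sit on the reacting atoms of `CC[C:2]#[N+:9][O-:3].CO/[CH:1]=[CH:6]/C=O>>CC[C:2]1=[N:9][O:3][C@H:6](C=O)[C@H:1]1OC`? The partner on the left is a nitrile oxide: a chain of C2, N9 and O3, with a triple bond from C2 to N9, a formal positive charge on N9 and a formal negative charge on O3. An ethyl group sits on C2, and N9 and O3 carry no other group. The partner on the right has a double bond between C1 and C6. C1 carries a methoxy group and one hydrogen, and C6 carries a formyl group and one hydrogen. As drawn, the methoxy and formyl groups stand trans across C1-C6.

Which new bonds join the partners? Each end of the three-atom chain meets one end of the double bond. In the product C2 is bonded to C1, the carbon with the methoxy group, and O3 is bonded to C6, the carbon with the formyl group. So two bonds form, C2-C1 and O3-C6.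

What becomes of the bonds already there? C2-N9 drops to a double bond and C1-C6 drops to a single bond. The formal charges on N9 and O3 are absent from the product as drawn. The ethyl, methoxy and formyl groups stay on the carbons that carried them.

What does the product look like? Its ring has five members, C2, N9, O3, C6 and C1 in that order, with N9 bonded to O3 and the double bond between C2 and N9. C1 and C6 are stereocentres as drawn, each with one hydrogen.

And on the way there? At the saddle point the reacting atoms form a ring of five atoms.

How high is the barrier of this step? Energies are electronic, at B3LYP-D3(BJ)/def2-SVP; the barrier is counted from the complex of the two partners; each number in a solvent rests on single points at the gas-phase geometries and is set against the gas phase; 0.5 kcal/mol or less counts as about the same. For this step the calculation finds a barrier of 20.2 kcal/mol in the gas phase.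

In the conductor-like model acetonitrile raises the barrier by 0.1 kcal/mol and toluene raises it by 0.1 kcal/mol: both count as about the same as in the gas phase. In SMD acetonitrile lowers the barrier by 0.1 kcal/mol and toluene raises it by 0.2 kcal/mol: both count as about the same as in the gas phase. Which of the two continuum models is used, the conductor-like one or SMD, moves the barrier by no more than 0.5 kcal/mol for either solvent.

The charges are IAO charges. The labelled atoms are C2, N9 and O3 of the one partner and C1 and C6 of the other, and at them C2-C1 and O3-C6 form, C2-N9 drops to a double bond and C1-C6 drops to a single bond. The labelled atoms bear 0.29 e less charge, whatever its sign, at the transition state than at the reactant end of the path. In every 100 steps computed alike whose labelled atoms bear over 0.10 e less charge, signs aside, at the transition state, acetonitrile in the conductor-like model lowers the barrier in 31, raises it in 33 and leaves it about the same in 36: this step belongs to the 36 with about the same barrier; in SMD acetonitrile leaves this step's barrier about the same.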